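Student: What exactly is the barrier of this step, when so many numbers can be quoted for it?

Tutor: Let us begin with the bonds to be made and broken, in the step as drawn: `CC(=O)[N-:7][N+:4](C)=[CH2:8].C[C:3]#[C:5]c1ccco1>>CC(=O)[N:7]1[N:4](C)[CH2:8][C:5](c2ccco2)=[C:3]1C`. Two bonds form, C8-C5 and N7-C3, and the drawing shows none that breaks outright. C8-N4 drops to a single bond. C5-C3, drawn triple in the reactant, is drawn double in the product. The product holds a new five-membered ring. Its atoms are N7, N4, C8, C5 and C3.

As drawn, from left to right, this step is a 1,3-dipolar cycloaddition of an azomethine imine to an alkyne.

So how high is the saddle point on the way to that ring? And what happens to the number when the kind of energy changes, or the level?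

Any answer starts from a stated convention. The setting, unless another is named: electronic energy, ωB97M-V/def2-TZVP//B3LYP-D3(BJ)/def2-SVP, the gas phase, with a barrier measured from the separated molecules. In that setting the calculation finds a barrier that comes to 10.4 kcal/mol in electronic energy above the separated molecules at ωB97M-V/def2-TZVP//B3LYP-D3(BJ)/def2-SVP in the gas phase. Other numbers stand beside this one for the same saddle point.

Take the kinds of energy one at a time. The vibrational zero point brings a barrier that comes to 11.7 kcal/mol in electronic energy with zero-point energy above the separated molecules at ωB97M-V/def2-TZVP//B3LYP-D3(BJ)/def2-SVP in the gas phase. The enthalpy of activation is the difference in enthalpy between the saddle point and the reactants, with zero-point energy, thermal energy and the pressure-volume term included. For this step the calculation has a barrier that comes to 11.1 kcal/mol in enthalpy above the separated molecules at ωB97M-V/def2-TZVP//B3LYP-D3(BJ)/def2-SVP in the gas phase. Free energy comes next, with a barrier that comes to 26.8 kcal/mol in free energy (harmonic, 1 atm) above the separated molecules at ωB97M-V/def2-TZVP//B3LYP-D3(BJ)/def2-SVP in the gas phase. The treatment of the low modes brings a barrier that comes to 26.4 kcal/mol in free energy (low modes after Grimme, 1 atm) above the separated molecules at ωB97M-V/def2-TZVP//B3LYP-D3(BJ)/def2-SVP in the gas phase. Change the standard state and the two values become a barrier that comes to 24.9 kcal/mol in free energy (harmonic, 1 M) above the separated molecules at ωB97M-V/def2-TZVP//B3LYP-D3(BJ)/def2-SVP in the gas phase and a barrier that comes to 24.5 kcal/mol in free energy (low modes after Grimme, 1 M) above the separated molecules at ωB97M-V/def2-TZVP//B3LYP-D3(BJ)/def2-SVP in the gas phase.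

Now keep the geometries and change only the level. On the geometries optimised at B3LYP-D3(BJ)/def2-SVP, the saddle point's and those of the minima on both sides, the barrier in electronic energy above the separated molecules in the gas phase comes to 6.1 kcal/mol at B3LYP-D3(BJ)/def2-SVP, 5.4 kcal/mol at B3LYP-D3(BJ)/6-31G(d), 10.0 kcal/mol at B3LYP-D3(BJ)/def2-TZVP, 10.7 kcal/mol at ωB97X-D/6-311+G(d,p) and 10.4 kcal/mol at ωB97M-V/def2-TZVP. Set against the geometry's own level, in electronic energy in the gas phase, the change from B3LYP-D3(BJ)/def2-SVP to B3LYP-D3(BJ)/6-31G(d)//B3LYP-D3(BJ)/def2-SVP moves the barrier, counted from the separated molecules, by 0.7 kcal/mol: the two values count as about the same. For the second comparison, in electronic energy in the gas phase, the change from B3LYP-D3(BJ)/def2-SVP to B3LYP-D3(BJ)/def2-TZVP//B3LYP-D3(BJ)/def2-SVP raises the barrier, counted from the separated molecules, by 3.9 kcal/mol. For the third, in electronic energy in the gas phase, the change from B3LYP-D3(BJ)/def2-SVP to ωB97X-D/6-311+G(d,p)//B3LYP-D3(BJ)/def2-SVP raises the barrier, counted from the separated molecules, by 4.6 kcal/mol.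

Where does the step lead?

The calculation closes the path with a reaction energy that comes to -51.1 kcal/mol in electronic energy between the minima at the two ends of the path at ωB97M-V/def2-TZVP//B3LYP-D3(BJ)/def2-SVP in the gas phase. The geometry's own level gives a reaction energy that comes to -49.1 kcal/mol in electronic energy between the minima at the two ends of the path at B3LYP-D3(BJ)/def2-SVP in the gas phase.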